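Look at the reaction as drawn: `C[BH-:8](C)[N+:2](c1ccccc1F)=[CH2:3]>>C[B:8](C)[N:2](c1ccccc1F)[CH3:3]`. What sits on the reacting atoms? B8 carries two methyl groups, H8 and N2, and it bears the formal negative charge. N2 bears the formal positive charge and a phenyl ring with a fluorine ortho to the ring carbon bonded to N2. C3, doubly bonded to N2, is a methylene end with two hydrogens of its own.

As drawn, from left to right, this step is a hydride shift from boron to carbon in the Lewis adduct of a borane and an imine. The step starts from the Lewis adduct of the borane and the imine, and the B-N bond stays; the saddle point and the path are computed here for that adduct alone, in the gas phase.

Which bonds change, then? Watch H8: B8-H8 breaks and H8-C3 forms. And what of the double bond? C3-N2 drops to a single bond. What do you find new in the product? C3 is now a methyl group on N2, with the former H8 as its third hydrogen. N2 is neutral and has three single bonds, to B8, to C3 and to the ring. B8 is neutral too, and holds only its two methyl groups and N2.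

Counted from the reactant at its lowest located minimum: electronic energies, gas phase, geometries from B3LYP-D3(BJ)/def2-SVP throughout. The barrier of this step: 24.1 kcal/mol at B3LYP-D3(BJ)/def2-SVP; 24.6 kcal/mol at ωB97M-V/def2-TZVP; the move, +0.5 kcal/mol. The moves of 108 steps computed alike in its class have the median -0.6 kcal/mol; eight of ten of those steps lie between -1.8 kcal/mol and +0.3 kcal/mol: this step lies over the upper end of that span. The steps scatter around the class's median move, -0.6 kcal/mol, by more than its size, so mind the allowance first; the class's median added to the barrier at B3LYP-D3(BJ)/def2-SVP estimates the barrier at ωB97M-V/def2-TZVP for a next step computed alike, 1.2 kcal/mol being the allowance: among the steps counted the allowance covered eight of ten or more. This step's own two misses: 0.5 kcal/mol with nothing added, 1.1 kcal/mol with the median added (23.5 kcal/mol against 24.6 kcal/mol); the second is within the allowance; here the barrier at B3LYP-D3(BJ)/def2-SVP taken as it is lies nearer than the sum; that allowance is the span's longer side from the median: a step can lie beyond the end nearer the median and within the allowance. This step is one of the 108 steps counted.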